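`O=c1o[cH:4][cH:5][cH:3][c:2]1C(F)(F)F.COB(OC)[C:1]#[CH:7]>>COB(OC)[C:1]1=[CH:7][C@H:4]2OC(=O)[C@:2]1(C(F)(F)F)[CH:3]=[CH:5]2`

`O=c1o[cH:4][cH:5][cH:3][c:2]1C(F)(F)F.[CH:1]#[CH:7]>>O=C1O[C@H:4]2[CH:5]=[CH:3][C@:2]1(C(F)(F)F)[CH:1]=[CH:7]2`

Read from left to right, both reactions drawn here are of one class: each is a Diels-Alder reaction of a 2-pyrone with an alkyne.

What stays the same in both: the pyrone. It is a six-membered ring of five carbons and one oxygen, with a lactone carbonyl in the ring. Next to the carbonyl carbon stands C2, which carries a trifluoromethyl group; then the ring runs on through C3, C5 and C4, each with one hydrogen, and C4 closes back onto the ring oxygen. Those four carbons are the diene. The other partner is a terminal alkyne in the dimethoxyboryl member and acetylene itself in the hydrogen member, with C1 and C7 as its two carbons.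

Two bonds form, C2-C1 and C4-C7, and none breaks as drawn. C1-C7 is a triple bond on the left and a double bond on the right. C2-C3 and C5-C4 drop to single bonds, and C3-C5 rises to a double bond.

The one change is on C1: the dimethoxyboryl member has a boron with two methoxy groups there, the hydrogen member a plain hydrogen. C7 carries a hydrogen in both. That puts the varied group directly on a reacting atom, one that gains a bond to C2, the carbon with the trifluoromethyl group.

In each product, C2 and C4 are the bridgeheads of a bicycle; between them run C1 and C7, C3 and C5, and the lactone's carbonyl carbon and oxygen. In the dimethoxyboryl member's product the boron sits on C1, on the alkene carbon bonded to C2.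

One set of geometries, from the gas phase, serves both media; the zero of both barriers is the separated molecules; two barriers that lie 1.0 kcal/mol or less apart count as too close to call; the barriers are told in electronic energy, all of them at B3LYP-D3(BJ)/def2-SVP.

In the gas phase, the dimethoxyboryl member has a barrier of 12.4 kcal/mol and the hydrogen member one of 17.9 kcal/mol; the dimethoxyboryl member's is the lower by 5.5 kcal/mol.

In a conductor-like polarizable continuum model of acetonitrile one finds a barrier of 14.6 kcal/mol for the dimethoxyboryl member and of 19.5 kcal/mol for the hydrogen member; the gap is 4.9 kcal/mol, and the lower barrier is the dimethoxyboryl member's.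

Between the gas phase and the conductor-like model of acetonitrile the two barriers move by +2.2 kcal/mol (the dimethoxyboryl member) and +1.6 kcal/mol (the hydrogen member); the gap, the hydrogen member's barrier less the dimethoxyboryl member's, goes from +5.5 kcal/mol to +4.9 kcal/mol: a move of 0.6 kcal/mol.

With 533 pairs of 315 reactions of this class counted, barriers move by 1.2 kcal/mol in the median, gaps by 0.5 kcal/mol, each taken without its sign; in eight of ten pairs the gap moves by 0.9 kcal/mol at most; of the 344 pairs whose gap is called in the gas phase, the order is kept in the conductor-like model of acetonitrile by 308, turned round by none and too close to call for 36; this pair is one of those counted.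

When a further pair of the class is taken up, the gap in the conductor-like model of acetonitrile is estimated as the gap in the gas phase, plus or minus 0.9 kcal/mol in eight cases of ten; against a gap's 0.5 kcal/mol, a barrier's own median move is 1.2 kcal/mol: twice as much or more; how true the continuum model is lies outside these numbers.

Here the gap moves by 0.6 kcal/mol and so lies within the 0.9 kcal/mol that eight of ten keep; and the order stands: the lower barrier is the dimethoxyboryl member's in the gas phase and in the conductor-like model of acetonitrile.

How often such an estimate holds was counted on some computed cases of the class; for further cases it may hold less often.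

With the geometries unchanged, a better level, ωB97M-V/def2-TZVP, gives gas-phase barriers of 19.5 kcal/mol for the dimethoxyboryl member and 22.2 kcal/mol for the hydrogen member.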